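Which bonds have to be made and broken, atom by atom, can be read from the labels in the reaction as drawn: `CC/[CH:8]=[N+:5](/C)[CH2-:7].C[C:4]#[C:3]Br>>CC[C@H:8]1[N:5](C)[CH2:7][C:4](C)=[C:3]1Br`. As drawn, from left to right, this step is a 1,3-dipolar cycloaddition of an azomethine ylide to an alkyne.

Start with the new bonds. C8-C3 forms and C7-C4 forms, and each appears in the product as a single bond. Nothing has to come apart completely: no atom leaves either molecule, and every atom of both ends up in the product. What changes among the existing bonds can be read from the drawing. C8-N5 drops to a single bond from the double bond of the ylide. C3-C4 drops to a double bond from the triple bond of the alkyne. C7-N5 is drawn as a single bond on both sides of the arrow.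

Now the two molecules. The azomethine ylide brings a chain of three atoms: C8, N5 and C7. C8 carries one hydrogen and an ethyl group, and it is double-bonded to N5. N5 carries a methyl group and the formal positive charge. C7 is a methylene end with the formal negative charge. The alkyne brings two atoms, C3 and C4, and neither has a hydrogen on it. C3 carries a bromine atom and C4 carries a methyl group.

Read the ends against each other. C8 is joined to C3, so the carbon with the ethyl group meets the carbon with the bromine. C7 is joined to C4, so the methylene end meets the carbon with the methyl group.

The product is a neutral ring closed through C8, N5, C7, C4 and C3, and the formal charges are gone. N5 is now an amine nitrogen with three single bonds: to C8, to C7 and to its methyl group. C8 has four different groups on it, namely hydrogen, the ethyl group, N5 and C3, and it is drawn as a stereocentre with one definite configuration. C7 is a methylene group between N5 and C4. C3 and C4 make the one double bond of the ring, with the bromine on C3 and the methyl group on C4. At the saddle point the reacting atoms C8, N5, C7, C4 and C3 form a ring of five atoms.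

At B3LYP-D3(BJ)/def2-SVP in the gas phase: electronic energies, counted from the complex of the two partners; a bond's progress is the share made of its change in Wiberg bond order between the path's two ends. 4.6 kcal/mol up to the saddle point, -84.1 kcal/mol from end to end of the path. The saddle point has C8-C3 at 2.53 Å (bond order 0.16) and C7-C4 at 2.71 Å (bond order 0.15). There the two forming bonds have come 15% of their way on the mean; in its class, 123 steps computed alike, the median is 21% and eight of ten lie between 15% and 23%: this step lies at the lower edge of that span, within a point of its end. These steps split at their median reaction energy, -67.2 kcal/mol: the more downhill half has its saddle points at a median of 19%, the other half at 22%: in this class the bonds have come less far at the saddle points of the more downhill steps; this step is of the more downhill half. Three classes, computed alike and ordered by their median reaction energies, each with that median and, behind it, the median of how far the bonds have come at its saddle points: this step's class, 123 steps: -67.2 kcal/mol, 21%; a [2+2] cycloaddition of two ketenes to a 4-alkylidene beta-lactone (the diketene type), 251 steps: -30.8 kcal/mol, 33%; a Diels-Alder reaction of an azine with an alkene, 210 steps: -7.0 kcal/mol, 42%. Eight of ten or more of the steps of this step's class keep within 6 points of its median; allow for as much on a next step of the class; less far the more downhill that next step is. At the more reliable ωB97M-V/def2-TZVP the median reaction energy for the Diels-Alder reaction of an azine with an alkene would be about -13 kcal/mol in place of -7.0 kcal/mol.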